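`[CH:5]#[N+:8][O-:7].CC(C)(C)[C:3](c1ncco1)=[S:1]>>CC(C)(C)[C@:3]1(c2ncco2)[O:7][N:8]=[CH:5][S:1]1`

`Br[C:5]#[N+:8][O-:7].CC(C)(C)[C:3](c1ncco1)=[S:1]>>CC(C)(C)[C@@:3]1(c2ncco2)[O:7][N:8]=[C:5](Br)[S:1]1`

Each of the two reactions drawn here, read from left to right, is a 1,3-dipolar cycloaddition of a nitrile oxide to a thiocarbonyl group.

The single change between the two structures is the group on C5: a hydrogen atom in the hydrogen member, a bromine atom in the bromo member. In both members one molecule is a nitrile oxide, the chain C5, N8, O7, drawn with a formal positive charge on N8 and a formal negative charge on O7. The other molecule is the same thioketone in both: its thiocarbonyl carbon C3 is double-bonded to S1 and carries a tert-butyl group and an oxazole ring, attached through the ring carbon that lies between ring nitrogen and ring oxygen. Two bonds form in each reaction: C5-S1 joins the carbon end of the nitrile oxide to sulfur, and O7-C3 joins its oxygen end to the thiocarbonyl carbon. C5-N8 is drawn as a triple bond in the nitrile oxide and as a double bond in the product, and S1-C3 drops to a single bond. The varied group therefore stands directly on a reacting atom, C5, which takes up the new bond to S1. Each product is a five-membered ring that runs C3, O7, N8, C5, S1 and closes back on C3. In it, C3 holds the tert-butyl group and the oxazole ring, and C5 keeps its hydrogen or bromine atom.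

The numbers compared are electronic energies in the gas phase; for either member a barrier is the height above the separated molecules; no lower barrier is named where the two lie within 1.0 kcal/mol; no structure is optimised anew for either level: the geometries are those of B3LYP-D3(BJ)/def2-SVP.

For the hydrogen member the barrier at M06-2X/def2-TZVP is 7.1 kcal/mol, for the bromo member it is 4.9 kcal/mol, a gap of 2.2 kcal/mol with the bromo member as the lower.

The hydrogen member's barrier stands at 5.2 kcal/mol and the bromo member's at 2.3 kcal/mol at ωB97M-V/def2-TZVP; between the two lies a gap of 2.9 kcal/mol, the bromo member being the lower.

The barriers move by -1.9 kcal/mol for the hydrogen member and by -2.6 kcal/mol for the bromo member between M06-2X/def2-TZVP and ωB97M-V/def2-TZVP: the gap (the bromo member's barrier less the hydrogen member's) goes from -2.2 kcal/mol to -2.9 kcal/mol and so moves by 0.7 kcal/mol.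

With 50 pairs of 46 reactions of this class counted, the same change of level moves a barrier by 2.2 kcal/mol in the median and a pair's gap by 0.3 kcal/mol, sizes without sign; eight of ten gaps move by 0.7 kcal/mol or less; counted over the 31 pairs whose gap is called at M06-2X/def2-TZVP: the same order at ωB97M-V/def2-TZVP in 31, the other order in none, too close to call in none; this pair is among those counted.

Turning to a further pair of the class, take the gap at M06-2X/def2-TZVP as the estimate of the gap at ωB97M-V/def2-TZVP, usually to within 0.7 kcal/mol; against a gap's 0.3 kcal/mol, a barrier's own median move is 2.2 kcal/mol: twice as much or more; how true either level is lies outside these numbers.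

Worked on this pair: a move of 0.7 kcal/mol, within the allowance of 0.7 kcal/mol; the pair's order holds: the bromo member has the lower barrier at M06-2X/def2-TZVP and at ωB97M-V/def2-TZVP.

How often such an estimate holds was counted on some computed cases of the class; for further cases it may hold less often.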